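Six atoms make up the ring in which the bonds change, and the drawing names them: `CO[c:6]1[cH:1][cH:2]o[cH:8]1.FC(F)(F)c1cccc([CH:5]=[O:3])c1>>CO[C:6]1=[CH:1][C@@H:2]2O[C@H:8]1[C@H:5](c1cccc(C(F)(F)F)c1)[O:3]2`. As drawn, from left to right, this step is a hetero-Diels-Alder reaction of a diene with a heterodienophile. C8, C6, C1 and C2 belong to the five-membered ring of `CO[c:6]1[cH:1][cH:2]o[cH:8]1`, with the methoxy group on C6. C5 and O3 are the aldehyde carbon and oxygen of `[O:3]=[CH:5]c1cccc(C(F)(F)F)c1`, whose benzene ring carries the trifluoromethyl group. Two bonds form, C8-C5 and C2-O3. C5-O3 drops to a single bond, C6-C1 rises to a double bond, and C8-C6 and C1-C2 drop to single bonds. The transition state in the calculation is endo.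

How high is the climb to that ring of six atoms? And what does a figure for it mean, when one saddle point can be quoted in several ways? Which kind of energy, which level and which medium stand behind the figure?

Unless something else is named, barriers are counted from the separated molecules and given in electronic energy, in the gas phase, at ωB97M-V/def2-TZVP//B3LYP-D3(BJ)/def2-SVP. The calculation gives the step a 16.2 kcal/mol barrier above the separated molecules, in electronic energy at ωB97M-V/def2-TZVP//B3LYP-D3(BJ)/def2-SVP in the gas phase.

That is the bare electronic energy, and the other kinds of energy can now be taken one at a time. Next comes a 17.8 kcal/mol barrier above the separated molecules, in electronic energy with zero-point energy at ωB97M-V/def2-TZVP//B3LYP-D3(BJ)/def2-SVP in the gas phase. Enthalpy gives a 17.1 kcal/mol barrier above the separated molecules, in enthalpy at ωB97M-V/def2-TZVP//B3LYP-D3(BJ)/def2-SVP in the gas phase. The step then stands at a 32.1 kcal/mol barrier above the separated molecules, in free energy (harmonic, 1 atm) at ωB97M-V/def2-TZVP//B3LYP-D3(BJ)/def2-SVP in the gas phase. A separate treatment of the low modes gives a 32.8 kcal/mol barrier above the separated molecules, in free energy (low modes after Grimme, 1 atm) at ωB97M-V/def2-TZVP//B3LYP-D3(BJ)/def2-SVP in the gas phase.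

The standard state of a free energy for a dissolved species is the agreed concentration at which that species is counted. On that footing the harmonic treatment gives a 30.2 kcal/mol barrier above the separated molecules, in free energy (harmonic, 1 M) at ωB97M-V/def2-TZVP//B3LYP-D3(BJ)/def2-SVP in the gas phase. The low-mode treatment, on the same footing, gives a 30.9 kcal/mol barrier above the separated molecules, in free energy (low modes after Grimme, 1 M) at ωB97M-V/def2-TZVP//B3LYP-D3(BJ)/def2-SVP in the gas phase.

The level used for the geometries has its own account of the passage from electronic to free energy. At B3LYP-D3(BJ)/def2-SVP in the gas phase, free energy (harmonic, 1 atm) in place of electronic energy raises the barrier, counted from the separated molecules, by 15.9 kcal/mol. On the other standard state, at B3LYP-D3(BJ)/def2-SVP in the gas phase, free energy (harmonic, 1 M) in place of electronic energy raises the barrier, counted from the separated molecules, by 14.0 kcal/mol.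

Now hold the geometries fixed and change the method alone. On the geometries optimised at B3LYP-D3(BJ)/def2-SVP, the saddle point's and those of the minima on both sides, the barrier in electronic energy above the separated molecules in the gas phase comes to 14.5 kcal/mol at B3LYP-D3(BJ)/def2-SVP, 23.7 kcal/mol at B3LYP/6-31G(d), 15.9 kcal/mol at M06-2X/6-311+G(d,p), 19.3 kcal/mol at ωB97X-D/def2-TZVP and 16.2 kcal/mol at ωB97M-V/def2-TZVP. Each of these methods can be set beside the level of the geometries. From B3LYP-D3(BJ)/def2-SVP to B3LYP/6-31G(d)//B3LYP-D3(BJ)/def2-SVP the barrier, counted from the separated molecules, rises by 9.2 kcal/mol; both barriers are in electronic energy in the gas phase. In the same way, from B3LYP-D3(BJ)/def2-SVP to M06-2X/6-311+G(d,p)//B3LYP-D3(BJ)/def2-SVP the barrier, counted from the separated molecules, rises by 1.4 kcal/mol; both barriers are in electronic energy in the gas phase. Likewise, from B3LYP-D3(BJ)/def2-SVP to ωB97X-D/def2-TZVP//B3LYP-D3(BJ)/def2-SVP the barrier, counted from the separated molecules, rises by 4.8 kcal/mol; both barriers are in electronic energy in the gas phase.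

Last comes the surrounding medium, with two continuum models for each of two solvents. At B3LYP-D3(BJ)/def2-SVP, in electronic energy, a conductor-like polarizable continuum model of toluene in place of the gas phase moves the barrier, counted from the separated molecules, by 0.2 kcal/mol: the two values count as about the same. Likewise, at B3LYP-D3(BJ)/def2-SVP, in electronic energy, the SMD (solvation model based on density) continuum model of toluene in place of the gas phase moves the barrier, counted from the separated molecules, by 0.6 kcal/mol: the two values count as about the same. For the other solvent, at B3LYP-D3(BJ)/def2-SVP, in electronic energy, a conductor-like polarizable continuum model of acetonitrile in place of the gas phase moves the barrier, counted from the separated molecules, by 0.3 kcal/mol: the two values count as about the same. Likewise, at B3LYP-D3(BJ)/def2-SVP, in electronic energy, the SMD (solvation model based on density) continuum model of acetonitrile in place of the gas phase moves the barrier, counted from the separated molecules, by 0.1 kcal/mol: the two values count as about the same.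

Where does the step lead, once the two new bonds are in place? The step has a reaction energy of 0.8 kcal/mol between the minima at the two ends of the path, in electronic energy at ωB97M-V/def2-TZVP//B3LYP-D3(BJ)/def2-SVP in the gas phase. It also has a reaction energy of 8.8 kcal/mol between the minima at the two ends of the path, in electronic energy at B3LYP-D3(BJ)/def2-SVP in the gas phase.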